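Each reactant is a ring of five carbons. In `CO[C:7](=O)[C@:8]1(C)[CH:4]=[CH:9][CH:1]=[C:6]1OC`, ring carbon C8 carries a methyl group and a methyl ester group, whose carbon is C7. C8 has two ring neighbours: C4, which carries only a hydrogen, and C6, which bears the methoxy group. The other member, `COC(=O)O[C:6]1=[CH:1][CH:9]=[CH:4][C@:8]1(C)[C:7](=O)OC`, is drawn alike, with a methoxycarbonyloxy group on C6.

The step as drawn for the methoxy member is `CO[C:7](=O)[C@:8]1(C)[CH:4]=[CH:9][CH:1]=[C:6]1OC>>CO[C:7](=O)[C@H:4]1[C:8](C)=[C:6](OC)[CH:1]=[CH:9]1`. C7-C8 breaks and C7-C4 forms, and the ester group moves to the neighbouring ring carbon. In the ring, C8-C6 rises to a double bond and C9-C1 rises to a double bond, while C4-C9 drops to a single bond and C1-C6 drops to a single bond. The one change sits on C6, next to C8, the atom that loses the ester group.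

What should this change do to the barrier? The forecaster pictured the ring supplying electrons to the ester carbon in transit. It reasoned that a richer ring should ease the migration. To the forecaster the methoxy group was the stronger donor into the ring. The forecaster thought the lone pair of the other oxygen was already committed to its own carbonyl. The forecaster reasoned that a donor on C6 would reach the moving ester only weakly. The forecaster expected the methoxy member to have the lower barrier, and it expected that weak reach to keep the gap in bounds.

The level is ωB97M-V/def2-TZVP//B3LYP-D3(BJ)/def2-SVP in the gas phase, the energies are given in electronic energy and a barrier is counted from the reactant at its lowest located minimum, unless something else is named. The blind forecast that the methoxy member would have the lower barrier does not hold: the barrier in electronic energy above the reactant at its lowest located minimum at ωB97M-V/def2-TZVP//B3LYP-D3(BJ)/def2-SVP in the gas phase for the methoxycarbonyloxy member, 31.6 kcal/mol, is lower than that for the methoxy member, 33.0 kcal/mol. As for the gap, the blind forecast of 1.5 kcal/mol for the gap by which the methoxy member would lie below the other, both barriers taken in electronic energy above the reactant at its lowest located minimum at ωB97M-V/def2-TZVP//B3LYP-D3(BJ)/def2-SVP in the gas phase, came out 2.9 kcal/mol too large. In the calculation, the barrier in electronic energy above the reactant at its lowest located minimum at ωB97M-V/def2-TZVP//B3LYP-D3(BJ)/def2-SVP in the gas phase of the methoxycarbonyloxy member lies 1.4 kcal/mol below that of the methoxy member.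

What do the two transition states look like at the reacting atoms? The changed group stands next to C8. The next bond to ask about is C7-C8, the bond that breaks. Bond orders are Wiberg bond orders in the IAO basis and charges are IAO charges, at B3LYP-D3(BJ)/def2-SVP. In the optimised structures, C7-C8 at the transition state of the methoxy member, 1.83 Å, is shorter than that bond at the transition state of the methoxycarbonyloxy member, 1.89 Å. Then comes C7-C4, the bond that forms at the other ring carbon. The calculation finds that C7-C4 at the transition state of the methoxycarbonyloxy member, 1.88 Å, is longer than that bond at the transition state of the methoxy member, 1.80 Å.

How evenly do the two bonds change within each member? C7-C4 at the transition state of the methoxy member, 1.80 Å, and C7-C8, 1.83 Å, are about the same. At the transition state of the methoxy member, C7-C4 and C7-C8 are about equally far along. For the other member, C7-C4 at the transition state of the methoxycarbonyloxy member, 1.88 Å, and C7-C8, 1.89 Å, are about the same.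

Where on the path do the saddle points sit? The transition state is central in both members.

And the charges on the reacting carbons? The two members are about the same in the charge on C7, the charge on C8 and the charge on C4, all at the transition state.

Where does the step end? Computed from end to end of the step, the reaction energy in electronic energy between the reactant and the product, each at its lowest located minimum at ωB97M-V/def2-TZVP//B3LYP-D3(BJ)/def2-SVP in the gas phase for the methoxycarbonyloxy member, -2.9 kcal/mol, is lower than that for the methoxy member, 0.9 kcal/mol.

Does the barrier go along with the C7-C4 distance at the transition state in this pair?

In this pair the lower barrier in electronic energy above the reactant at its lowest located minimum at ωB97M-V/def2-TZVP//B3LYP-D3(BJ)/def2-SVP in the gas phase goes with the longer C7-C4 distance at the transition state.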